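Notes to self on `C=C(C)[C:7](=[CH2:3])[NH:4][C:6](=O)O>>[H]/[N:4]=[C:7](\C(=C)C)[CH2:3][C:6](=O)O`. Start from the drawing. In the reactant `C=C(C)[C:7](=[CH2:3])[NH:4][C:6](=O)O` the nitrogen N4 carries one hydrogen and sits between two carbons: C7 on one side, C6 on the other. C6 is the carbon of a carboxyl group, with a carbonyl oxygen and a hydroxyl group on it. C7 is doubly bonded to the terminal methylene carbon C3 and also bears an isopropenyl group. In the product `[H]/[N:4]=[C:7](\C(=C)C)[CH2:3][C:6](=O)O` the carboxyl carbon is attached to C3, and N4 is doubly bonded to C7, still with its hydrogen.

The bookkeeping is short. C6-C3 forms. N4-C6 breaks. N4-C7 rises to a double bond, and C7-C3 drops to a single bond. The carboxyl group moves from one end of the N4, C7, C3 unit to the other, and at the transition state the reacting atoms N4, C7, C3 and C6 form a ring of four atoms.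

What would one expect from the structures alone? The forecaster reasoned that the nitrogen should push electron density onto C3 and make it nucleophilic, while C6 was thought to be electrophilic. It reasoned that C3 would therefore attack C6 to start the new bond, and that N4-C6 would give way only once that partial bond was in place. The forecaster pictured this as an addition followed by an elimination over one saddle, so it expected a path in two stages. It expected the saddle to lie about midway along the path. The forecaster argued that the four-membered arrangement and the partial breaking of an amide-type bond would be costly, and it guessed its barrier on those grounds.

Now the calculation. Conventions before anything else: barriers are counted from the minimum at the reactant end of the path; unless something else is named they are given in electronic energy, in the gas phase, at B3LYP-D3(BJ)/def2-SVP. Also, the charges are IAO charges and the bond orders are of Wiberg's kind, in the IAO basis.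

Where is the top of the path, and where do the migrating carbon's two bonds stand there? The computed profile says that at 50% of the stretch of the path in which the bonds change the electronic energy at B3LYP-D3(BJ)/def2-SVP in the gas phase is 60.8 kcal/mol above the minimum at the reactant end of the path, with C6-C3 at 1.91 Å (bond order 0.53), N4-C6 at 1.55 Å (0.76). As for the saddle itself, the transition state lies at 50% of the stretch of the path in which the bonds change. On its position: the blind forecast that the transition state would be central holds: judged by how far the bond changes have come, the transition state is central.

The height, stated properly, is a barrier in electronic energy above the minimum at the reactant end of the path at B3LYP-D3(BJ)/def2-SVP in the gas phase that comes to 60.8 kcal/mol. A single point on the same geometry gives a barrier in electronic energy above the minimum at the reactant end of the path at ωB97M-V/def2-TZVP//B3LYP-D3(BJ)/def2-SVP in the gas phase that comes to 58.1 kcal/mol. As for the height, the blind forecast of 38.0 kcal/mol for the barrier in electronic energy above the minimum at the reactant end of the path at B3LYP-D3(BJ)/def2-SVP in the gas phase came out 22.8 kcal/mol too low.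

Next thing to look at is how the two bonds at C6 are spread along the path. For the new bond, C6-C3 is half changed at 48% of the stretch of the path in which the bonds change; for the old one, N4-C6 is half changed at 63% of that stretch. Turning to the sequence: the blind forecast that C6-C3 would change before N4-C6 along the path has the numbers leaning in its favour: they put C6-C3 ahead, though not by enough on every measure for a firm call. The forecast that the path would run in two stages does not hold: the path runs in one stage.

Last, the far end of the stretch, where the thing to check is the contact left between N4 and C6: at 100% of the stretch of the path in which the bonds change the electronic energy at B3LYP-D3(BJ)/def2-SVP in the gas phase is 25.9 kcal/mol above the minimum at the reactant end of the path, with C6-C3 at 1.55 Å (bond order 0.92), N4-C6 at 2.16 Å (0.09).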